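The bonds to be made and broken, by atom label, stand in this reaction: `COC(=O)[C:2]#[N+:1][N-:4]C.C[C:5]#[CH:9]>>COC(=O)[c:2]1[n:1][n:4](C)[cH:9][c:5]1C`.

As drawn, from left to right, this step is a 1,3-dipolar cycloaddition of a nitrile imine to an alkyne.

The nitrile imine, `COC(=O)[C:2]#[N+:1][N-:4]C`, is a short open chain. Its carbon C2 carries a methyl ester group, and a triple bond joins C2 to N1, which bears a formal plus charge. A single bond joins N1 to N4, which bears a formal minus charge and a methyl group. The molecule as a whole is neutral, with its two opposite charges on neighbouring nitrogens. The alkyne, `C[C:5]#[CH:9]`, is propyne: C5 carries a methyl group, C9 carries a hydrogen, and a triple bond joins the two. Neither reactant holds a ring as drawn.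

The job is to make two new bonds, one at each end of the chain. C2-C5 forms, joining the carbon with the ester group to the alkyne carbon with the methyl group. N4-C9 forms, joining the nitrogen with the methyl group to the alkyne carbon with the hydrogen. N1 stands in the middle of the chain and takes no new partner. C2-N1 and C5-C9 are drawn as triple bonds in the reactants, and in a drawing of the product with alternating single and double bonds each of them is a double bond. No atom leaves: everything in the two reactants ends up in one molecule. The ester group and the two methyl groups come through unchanged as drawn.

The product, `COC(=O)[c:2]1[n:1][n:4](C)[cH:9][c:5]1C`, is a pyrazole, with a new five-membered ring of C2, N1, N4, C9 and C5 and no formal charges left. The ester group stands on C2, methyl groups stand on C5 and N4, the hydrogen stands on C9, and N1 bears no substituent.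

B3LYP-D3(BJ)/def2-SVP for energies, geometries and harmonic frequencies alike, ideal gases at 298.15 K and 1 atm each; in this class two molecules meet at the saddle point, and barriers count from the separated molecules.

A Gibbs free energy of activation adds to the electronic barrier the changes in zero-point energy, thermal enthalpy and, times minus the temperature, entropy.

A correction of +12.6 kcal/mol leads from 5.6 kcal/mol in electronic energy to 18.2 kcal/mol in free energy.

Two molecules become one unit at the saddle point, so free motion turns into vibration: the entropy term alone comes to +12.1 kcal/mol.

108 reactions of the class are counted: their median correction is +12.3 kcal/mol, and four of five run from +11.3 kcal/mol to +13.9 kcal/mol; here it lies inside that range.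

Adding 12.3 kcal/mol to the electronic barrier of each of these reactions gave the one in free energy to within 1.6 kcal/mol in at least four cases in five: the margin to keep.

Here: 5.6 kcal/mol plus 12.3 kcal/mol makes 17.9 kcal/mol, against 18.2 kcal/mol computed: 0.3 kcal/mol apart, inside the margin.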